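`[CH2:3]=[NH+:1][CH2-:2].C[C:5](C)=[CH:8]C1CCC1`

The ring in which the bonds change has five atoms, C3, N1 and C2 on one side and C5 and C8 on the other, and it belongs to the reaction `[CH2:3]=[NH+:1][CH2-:2].C[C:5](C)=[CH:8]C1CCC1>>C[C:5]1(C)[CH2:3][NH:1][CH2:2][C@@H:8]1C1CCC1`. The step drawn here, read from left to right, is a 1,3-dipolar cycloaddition of an azomethine ylide to an alkene. Reading the two sides against each other, C3-C5 and C2-C8 are the new bonds, while C3-N1 drops to a single bond and C5-C8 drops to a single bond. C5 carries two methyl groups and C8 the cyclobutyl group, and the transition state joining the two sides is exo.

How high is the climb to that transition state? And what does "the barrier" mean when one saddle point can be quoted in several kinds of energy, each of them correct? How far apart do those numbers stand?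

The setting, unless another is named: electronic energy, ωB97M-V/def2-TZVP//B3LYP-D3(BJ)/def2-SVP, the gas phase, with a barrier measured from the separated molecules. The climb comes out as a 2.7 kcal/mol barrier at ωB97M-V/def2-TZVP//B3LYP-D3(BJ)/def2-SVP in the gas phase, in electronic energy, above the separated molecules. Zero-point energy is the next term to bring in, and with it the saddle point stands at a 4.4 kcal/mol barrier at ωB97M-V/def2-TZVP//B3LYP-D3(BJ)/def2-SVP in the gas phase, in electronic energy with zero-point energy, above the separated molecules. Read as a shift, going from electronic energy to electronic energy with zero-point energy at B3LYP-D3(BJ)/def2-SVP in the gas phase raises the barrier, counted from the separated molecules, by 1.7 kcal/mol. Enthalpy comes next, with a 3.5 kcal/mol barrier at ωB97M-V/def2-TZVP//B3LYP-D3(BJ)/def2-SVP in the gas phase, in enthalpy, above the separated molecules. As a shift, going from electronic energy to enthalpy at B3LYP-D3(BJ)/def2-SVP in the gas phase moves the barrier, counted from the separated molecules, by 0.8 kcal/mol: the two values count as about the same. Free energy is the next kind, and the harmonic treatment gives a 16.8 kcal/mol barrier at ωB97M-V/def2-TZVP//B3LYP-D3(BJ)/def2-SVP in the gas phase, in free energy (harmonic, 1 atm), above the separated molecules. The corresponding shift is a separate figure: going from electronic energy to free energy (harmonic, 1 atm) at B3LYP-D3(BJ)/def2-SVP in the gas phase raises the barrier, counted from the separated molecules, by 14.1 kcal/mol. Handling the low modes after Grimme yields a 17.0 kcal/mol barrier at ωB97M-V/def2-TZVP//B3LYP-D3(BJ)/def2-SVP in the gas phase, in free energy (low modes after Grimme, 1 atm), above the separated molecules.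

A free energy for dissolved molecules refers each species to a standard state, a fixed reference concentration. On that footing the harmonic treatment comes to a 14.9 kcal/mol barrier at ωB97M-V/def2-TZVP//B3LYP-D3(BJ)/def2-SVP in the gas phase, in free energy (harmonic, 1 M), above the separated molecules. With the low modes after Grimme, the figure is a 15.1 kcal/mol barrier at ωB97M-V/def2-TZVP//B3LYP-D3(BJ)/def2-SVP in the gas phase, in free energy (low modes after Grimme, 1 M), above the separated molecules. As a shift, going from electronic energy to free energy (low modes after Grimme, 1 M) at B3LYP-D3(BJ)/def2-SVP in the gas phase raises the barrier, counted from the separated molecules, by 12.4 kcal/mol.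

Where does the step lead? Its product is `CC1(C)CNC[C@@H]1C1CCC1`. The step carries a reaction energy of -58.0 kcal/mol at B3LYP-D3(BJ)/def2-SVP in the gas phase, in electronic energy, between the minima at the two ends of the path. The path ends with a reaction energy of -66.9 kcal/mol at ωB97M-V/def2-TZVP//B3LYP-D3(BJ)/def2-SVP in the gas phase, in electronic energy, between the minima at the two ends of the path.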